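In `C[C:4]1(C)[C:7](=O)[N:1]1[C:3](N)=O>>C[C:4](C)([C:3](N)=O)[N:1]=[C:7]=O`, two methyl groups sit on C4, an oxygen is double-bonded to C7, and N1 carries C3, a carbonyl carbon that also bears an amino group. What changes in this step is this: a carbon-carbon bond forms, a carbon-carbon bond breaks, a carbon-nitrogen bond breaks and a carbon-nitrogen single bond becomes a double bond; the class of this step holds steps that start from one molecule, taken from two public data sets and computed anew, that share one pattern of such changes with it. In the steps of one class the same bonds change and the same ones share an atom; the members have at most 10 non-hydrogen atoms. The reactant `C[C:4]1(C)[C:7](=O)[N:1]1[C:3](N)=O` is a three-membered lactam: C4, C7 and N1 make up the ring, and C7 is its carbonyl carbon. C4 is a quaternary carbon, bonded to two methyl groups and to both other ring atoms. N1 is bonded to two carbonyl carbons, C7 in the ring and C3 outside it. N1, C3 and the amino nitrogen make up a urea unit, with N1 as its substituted nitrogen. In the step, the C4-C7 bond breaks and opens the ring. The N1-C3 bond breaks, and C3 is joined to C4 by a new bond, C4-C3. The N1-C7 bond rises to a double bond. At the saddle point, C4, C3, N1 and C7 form a ring of four reacting atoms. The product `C[C:4](C)([N:1]=[C:7]=O)[C:3](N)=O` is open-chain: C4 now bears a primary amide group through C3, and N1 and C7 belong to a new isocyanate group. Gas phase, electronic energies, barriers from the minimum at the reactant end of the path; the geometries come from B3LYP-D3(BJ)/def2-SVP. Between B3LYP-D3(BJ)/def2-SVP and ωB97M-V/def2-TZVP this step's barrier moves by -1.8 kcal/mol: from 64.0 kcal/mol to 62.2 kcal/mol. In its class, 162 steps computed alike, the same change comes to +2.0 kcal/mol in the median and to between -2.4 kcal/mol and +4.5 kcal/mol in eight of ten: this step lies inside that span. A median move of +2.0 kcal/mol is less than the scatter around it: the allowance counts for more than the median; what carries over to a next step computed alike is the barrier at B3LYP-D3(BJ)/def2-SVP plus the class's median, with an allowance of 4.4 kcal/mol, as an estimate of the barrier at ωB97M-V/def2-TZVP: the sum lay that near in eight of ten or more of the steps counted. Taken as it is, this step's barrier at B3LYP-D3(BJ)/def2-SVP misses the one at ωB97M-V/def2-TZVP by 1.8 kcal/mol; the sum with the median, 66.0 kcal/mol, is 3.8 kcal/mol off, within the allowance; for this one step adding the median widens the miss. This step is itself among the 162 steps counted.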